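`COC(=O)[C:2]1=[C:4](Oc2ccccc2)[CH2:5][C:7](=O)[O:6][CH2:1]1`

Start with the bonds that have to be made and broken, C5-C7 and C1-O6, and look for them in the reaction as drawn: `COC(=O)[C:2]1=[C:4](Oc2ccccc2)[CH2:5][C:7](=O)[O:6][CH2:1]1>>COC(=O)[C:2]([C:4](Oc1ccccc1)=[CH2:5])=[CH2:1].O=[C:7]=[O:6]`. As drawn, from left to right, this step is a retro-hetero-Diels-Alder loss of carbon dioxide from a 3,6-dihydro-2-pyranone to a diene. What is the reactant? It is a six-membered ring of five carbons and one oxygen, running C1, C2, C4, C5, C7, O6, with a double bond between C2 and C4. C7 also carries a carbonyl oxygen. What sits at the reacting atoms? C2 bears a methyl ester group, C4 bears a phenoxy group through its oxygen, and C1 and C5 are each methylene carbons. Now read the changes from left to right. C5-C7 breaks, and C1-O6 breaks. No new bond forms between atoms that started apart. C5-C4 rises to a double bond, C2-C1 rises to a double bond, and C4-C2 drops to a single bond. O6-C7 rises to a double bond. What comes off? You get C7 with its two oxygens, as carbon dioxide, `O=C=O`. What remains is the diene `[CH2:5]=[C:4](Oc1ccccc1)[C:2](=[CH2:1])C(=O)OC`, with C1 and C5 as its two methylene ends. Nothing was optimised in a solvent model: the gas-phase geometries are kept, and the energy in such a model is computed on them as they are; barriers are heights above the reactant at its lowest located minimum; every barrier here is an electronic energy at B3LYP-D3(BJ)/def2-SVP. The barrier of this step is 35.1 kcal/mol in a conductor-like polarizable continuum model of acetonitrile, 35.7 kcal/mol in the SMD (solvation model based on density) continuum model of acetonitrile; the shift with the change of model is +0.6 kcal/mol. Across the 493 steps counted in this class, the shifts centre on a median of +0.7 kcal/mol, with eight of ten inside +0.3 kcal/mol to +1.1 kcal/mol; this step belongs to those counted and lies within that span. Turning to a further step of this class, the barrier in the conductor-like model of acetonitrile plus 0.7 kcal/mol serves as the estimate of the one in the SMD model of acetonitrile, the margin being 0.4 kcal/mol (so far does the span reach from its median); no error of a continuum model is in that margin, only the spread of the shift; with 0.4 kcal/mol of margin on 0.7 kcal/mol, eight cases of ten share the sign of the shift, while its size runs from +0.3 kcal/mol to +1.1 kcal/mol. On the present step 35.1 kcal/mol plus 0.7 kcal/mol comes out at 35.8 kcal/mol, while the SMD model of acetonitrile gives 35.7 kcal/mol, so that 0.1 kcal/mol lies between the two, inside the margin; the barrier in the conductor-like model of acetonitrile, left as it is, lies 0.6 kcal/mol from the value computed in the SMD model of acetonitrile.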